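Two chlorine atoms stand on the pyridine ring of `Clc1cc(Cl)c[n:8]c1`, and neither is on a carbon bonded to the reacting nitrogen N8. N8 carries no substituent; its two ring neighbours each bear a hydrogen, and each of these carbons has a chlorine-bearing carbon as its other ring neighbour. The second molecule, `C[C:7]1(C(F)(F)F)[O:4][O:5]1`, is a three-membered ring of one carbon and two oxygen atoms. Its carbon, C7, bears a methyl group and a trifluoromethyl group, and its oxygens, O4 and O5, are bonded to each other and to C7. All three ring bonds are single as drawn. The step as drawn is `Clc1cc(Cl)c[n:8]c1.C[C:7]1(C(F)(F)F)[O:4][O:5]1>>Clc1cc(Cl)c[n+:8]([O-:4])c1.C[C:7](C(F)(F)F)=[O:5]`. As drawn, from left to right, this step is an oxidation of a pyridine at nitrogen to its N-oxide by a dioxirane. The oxygen O4 is the atom transferred from one molecule to the other. The new bond N8-O4 forms, O4-O5 breaks and O4-C7 breaks, so the dioxirane ring opens and two separate molecules result. O5-C7 rises to a double bond. In `[O-:4][n+:8]1cc(Cl)cc(Cl)c1`, N8 has three neighbours and bears a formal positive charge, while O4, now bonded to N8 alone, bears a formal negative charge; the two charges cancel over the molecule. In `C[C:7](=[O:5])C(F)(F)F`, C7 is a carbonyl carbon with three neighbours, and O5 is its carbonyl oxygen, formally neutral. One level throughout, B3LYP-D3(BJ)/def2-SVP, geometries and harmonic frequencies included; 298.15 K, ideal gases at 1 atm each; in this class two molecules meet at the saddle point; each barrier is taken from the separated molecules. To the electronic barrier are added the changes in zero-point energy and thermal enthalpy and the entropy term, which is minus the temperature times the change in entropy. For this step the calculation gives 5.4 kcal/mol in electronic energy and 17.3 kcal/mol in free energy: its correction is +11.9 kcal/mol. +11.9 kcal/mol is the entropy term by itself: where two molecules moved and turned freely, one unit does so at the saddle point, and the rest has become vibration. The corrections of 33 counted steps of the class have a median of +11.9 kcal/mol; four fifths lie from +9.9 kcal/mol to +12.5 kcal/mol; the step told here lies inside that range. With 11.9 kcal/mol added, the electronic barrier met the barrier in free energy within 2.0 kcal/mol in at least four of five counted steps; the same serves for a further step of the class. On this step the rule predicts 17.3 kcal/mol, the calculation finds 17.3 kcal/mol, 0.0 kcal/mol away, inside the margin.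

How often such an estimate holds was counted on some computed cases of the class; for further cases it may hold less often.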